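`CCC(C)=[C:3]=[O:9].CO[C:7](C)=[C:1]=O`

Notes to self: one saddle point, many barriers. Two ketenes meet here. In one, the central carbon C3 is double-bonded to O9 and to a carbon carrying an ethyl group and a methyl group. In the other, the central carbon is C1, and its neighbour C7 carries a methoxy group and a methyl group. The reaction as drawn: `CCC(C)=[C:3]=[O:9].CO[C:7](C)=[C:1]=O>>CC/C(C)=[C:3]1\[O:9][C:1](=O)[C@@:7]1(C)OC`. As drawn, from left to right, this step is a [2+2] cycloaddition of two ketenes to a 4-alkylidene beta-lactone (the diketene type).

Across the arrow, C7-C3 forms, C1-O9 forms, C7-C1 drops to a single bond and C3-O9 drops to a single bond. The drawn product has a four-membered ring, and the carbon with the ethyl and methyl groups stands outside that ring, double-bonded to a ring carbon.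

How high is the climb to the saddle point? What becomes of that number with another kind of energy, another level, another medium? Unless something else is named, an energy here is an electronic energy at ωB97M-V/def2-TZVP on geometries from B3LYP-D3(BJ)/def2-SVP in the gas phase, and a barrier is counted from the separated molecules. On that footing the calculation finds a 16.5 kcal/mol barrier in electronic energy above the separated molecules at ωB97M-V/def2-TZVP//B3LYP-D3(BJ)/def2-SVP in the gas phase.

Now the kinds of energy, one by one. Zero-point energy is the vibrational energy that a molecule keeps even in its lowest vibrational state. With that term in, the step has a 17.7 kcal/mol barrier in electronic energy with zero-point energy above the separated molecules at ωB97M-V/def2-TZVP//B3LYP-D3(BJ)/def2-SVP in the gas phase. The next kind brings a 17.0 kcal/mol barrier in enthalpy above the separated molecules at ωB97M-V/def2-TZVP//B3LYP-D3(BJ)/def2-SVP in the gas phase. The one after that brings a 31.3 kcal/mol barrier in free energy (harmonic, 1 atm) above the separated molecules at ωB97M-V/def2-TZVP//B3LYP-D3(BJ)/def2-SVP in the gas phase. A different treatment of the low modes brings a 31.8 kcal/mol barrier in free energy (low modes after Grimme, 1 atm) above the separated molecules at ωB97M-V/def2-TZVP//B3LYP-D3(BJ)/def2-SVP in the gas phase. Going back to harmonic modes and changing the standard state brings a 29.4 kcal/mol barrier in free energy (harmonic, 1 M) above the separated molecules at ωB97M-V/def2-TZVP//B3LYP-D3(BJ)/def2-SVP in the gas phase. Both changes at once bring a 29.9 kcal/mol barrier in free energy (low modes after Grimme, 1 M) above the separated molecules at ωB97M-V/def2-TZVP//B3LYP-D3(BJ)/def2-SVP in the gas phase.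

Next, the same geometries at other levels. Keeping the structures of the saddle point and of the minima on both sides as B3LYP-D3(BJ)/def2-SVP gave them, the barrier in electronic energy above the separated molecules in the gas phase is 13.0 kcal/mol at B3LYP-D3(BJ)/def2-SVP, 19.5 kcal/mol at B3LYP/6-31G(d), 14.2 kcal/mol at M06-2X/6-31G(d), 16.4 kcal/mol at ωB97X-D/def2-SVP and 16.5 kcal/mol at ωB97M-V/def2-TZVP. Measured from the level of the geometries, going from B3LYP-D3(BJ)/def2-SVP to B3LYP/6-31G(d)//B3LYP-D3(BJ)/def2-SVP, in electronic energy in the gas phase, raises the barrier, counted from the separated molecules, by 6.5 kcal/mol. Next, going from B3LYP-D3(BJ)/def2-SVP to M06-2X/6-31G(d)//B3LYP-D3(BJ)/def2-SVP, in electronic energy in the gas phase, raises the barrier, counted from the separated molecules, by 1.1 kcal/mol. And going from B3LYP-D3(BJ)/def2-SVP to ωB97X-D/def2-SVP//B3LYP-D3(BJ)/def2-SVP, in electronic energy in the gas phase, raises the barrier, counted from the separated molecules, by 3.4 kcal/mol.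

Last comes the medium. Going from the gas phase to a conductor-like polarizable continuum model of acetonitrile at B3LYP-D3(BJ)/def2-SVP, in electronic energy, moves the barrier, counted from the separated molecules, by 0.4 kcal/mol, which counts as about the same, and going from the gas phase to the SMD (solvation model based on density) continuum model of acetonitrile at B3LYP-D3(BJ)/def2-SVP, in electronic energy, moves the barrier, counted from the separated molecules, by 0.0 kcal/mol, which counts as about the same. Going from the gas phase to a conductor-like polarizable continuum model of toluene at B3LYP-D3(BJ)/def2-SVP, in electronic energy, moves the barrier, counted from the separated molecules, by 0.2 kcal/mol, which counts as about the same, and going from the gas phase to the SMD (solvation model based on density) continuum model of toluene at B3LYP-D3(BJ)/def2-SVP, in electronic energy, moves the barrier, counted from the separated molecules, by 0.5 kcal/mol, which counts as about the same.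

The step ends in the drawn product, `CC/C(C)=C1\OC(=O)[C@@]1(C)OC`. For the geometry's own level, the calculation assigns the step a reaction energy of -36.1 kcal/mol in electronic energy between the minima at the two ends of the path at B3LYP-D3(BJ)/def2-SVP in the gas phase. The same two ends also carry a reaction energy of -40.2 kcal/mol in electronic energy between the minima at the two ends of the path at ωB97M-V/def2-TZVP//B3LYP-D3(BJ)/def2-SVP in the gas phase.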